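Start with what sits on the reacting atoms. The azide `N#CC[N:7]=[N+:3]=[N-:2]` has a cyanomethyl group on N7, the nitrogen at its substituted end, while N2 is the bare terminal nitrogen and N3 stands between them. The alkene `C/[CH:4]=[CH:5]\OC` has a methoxy group on C5 and a methyl group on C4, with one hydrogen on each of those two carbons. The two ends of the azide add across the alkene, two new bonds form, and a ring of five atoms closes. C4-C5 drops to a single bond, and so does N3-N7.

There are two ways to line the molecules up. On the methoxy-bearing carbon at terminal nitrogen path, written out as `N#CC[N:7]=[N+:3]=[N-:2].CO/[CH:5]=[CH:4]\C>>CO[C@H:5]1[N:2]=[N:3][N:7](CC#N)[C@H:4]1C`, N7-C4 and N2-C5 form and the product is `CO[C@H]1N=NN(CC#N)[C@H]1C`. On the methoxy-bearing carbon at substituted nitrogen path, written out as `N#CC[N:7]=[N+:3]=[N-:2].CO/[CH:5]=[CH:4]\C>>CO[C@H:5]1[N:7](CC#N)[N:3]=[N:2][C@H:4]1C`, N7-C5 and N2-C4 form and the product is `CO[C@@H]1[C@H](C)N=NN1CC#N`. The same atoms react on both paths, and only the pairing differs.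

What should these groups do to the pairing? The forecaster reasoned that the cyano group would pull density off the azide, and that the methoxy oxygen would push density into the alkene. The forecaster expected that the decisive contact would be between the filled orbital of the alkene and the empty orbital of the azide. The forecaster thought that C4, the carbon remote from the oxygen, would be the nucleophilic end of the alkene. The forecaster thought that N2 would be the electrophilic end of the azide. Matching large lobe to large lobe should then join C4 to N2 and C5 to N7. The forecaster reasoned that positive character developing at C5 would be stabilised by the oxygen, and that negative character would settle on N7 beside the cyanomethyl arm. The rival pairing would waste that stabilisation. The forecaster expected that the methoxy-bearing carbon at substituted nitrogen path would have the lower barrier, and it guessed one definite size for the gap between the two.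

The level is ωB97M-V/def2-TZVP//B3LYP-D3(BJ)/def2-SVP in the gas phase and the energies are given in electronic energy, unless something else is named; a barrier is counted from the separated molecules. The blind forecast that the methoxy-bearing carbon at substituted nitrogen path would have the lower barrier holds: the barrier in electronic energy above the separated molecules at ωB97M-V/def2-TZVP//B3LYP-D3(BJ)/def2-SVP in the gas phase on the methoxy-bearing carbon at terminal nitrogen path, 19.7 kcal/mol, is higher than that on the methoxy-bearing carbon at substituted nitrogen path, 15.7 kcal/mol. As for the size of the gap, the blind forecast of 4.0 kcal/mol for the gap by which the methoxy-bearing carbon at substituted nitrogen path would lie below the other, both barriers taken in electronic energy above the separated molecules at ωB97M-V/def2-TZVP//B3LYP-D3(BJ)/def2-SVP in the gas phase, came out exactly right, which counts as a hit.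

Now to the transition states, one path at a time. By bond order is meant the Wiberg bond order in the IAO basis, at B3LYP-D3(BJ)/def2-SVP. The first pair of new bonds looks like this: N7-C4 at the transition state of the methoxy-bearing carbon at terminal nitrogen path, 2.19 Å, and N2-C5, 2.17 Å, are about the same. By bond order, N7-C4 has covered 32% of the way to its product bond order at the transition state of the methoxy-bearing carbon at terminal nitrogen path, and N2-C5 has covered 35% of the way to its product bond order.

The other transition state comes next. In its optimised structure, N7-C5 at the transition state of the methoxy-bearing carbon at substituted nitrogen path, 2.36 Å, is longer than N2-C4, 1.97 Å. By bond order, N7-C5 has covered 22% of the way to its product bond order at the transition state of the methoxy-bearing carbon at substituted nitrogen path, while N2-C4 has covered 47% of the way to its product bond order.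

With both structures in view, the two barriers can be set side by side. The methoxy-bearing carbon at substituted nitrogen path is favoured over the methoxy-bearing carbon at terminal nitrogen path, of the paths computed. In numbers, the barrier in electronic energy above the separated molecules at ωB97M-V/def2-TZVP//B3LYP-D3(BJ)/def2-SVP in the gas phase of the methoxy-bearing carbon at substituted nitrogen path lies 4.0 kcal/mol below that of the methoxy-bearing carbon at terminal nitrogen path.

Back at the transition states, N2-C4 is further along than N7-C5 at the transition state of the methoxy-bearing carbon at substituted nitrogen path, and the transition state is early in both paths.

The two ring products have energies of their own, and the reaction energy in electronic energy between the separate, relaxed molecules of the two sides at ωB97M-V/def2-TZVP//B3LYP-D3(BJ)/def2-SVP in the gas phase on the methoxy-bearing carbon at terminal nitrogen path, -34.8 kcal/mol, is higher than that on the methoxy-bearing carbon at substituted nitrogen path, -37.2 kcal/mol. The calculation also holds a second pair of barriers, and the barrier in electronic energy above the separated molecules at B3LYP-D3(BJ)/def2-SVP in the gas phase on the methoxy-bearing carbon at substituted nitrogen path, 9.0 kcal/mol, is lower than that on the methoxy-bearing carbon at terminal nitrogen path, 12.5 kcal/mol.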